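I start with what the drawing shows. The reactant is `C/[N:5]=[C:4](/O)[C:7](N)=[CH2:1]`. C1 is a terminal methylene carbon. It is double-bonded to C7, and C7 carries an amino group. C7 is joined to C4. C4 carries a hydroxyl group and is double-bonded to N5. N5 carries a methyl group. So I have four atoms in a row, C1, C7, C4, N5, with a double bond drawn at each end.

Now the product, `C[N:5]1[CH2:1][C:7](N)=[C:4]1O`. N5 is bonded to C1 there. That closes a ring. I go through the bonds one at a time. C1-N5 forms. C7-C1 drops to a single bond. C4-C7 rises to a double bond. C4-N5 drops to a single bond. Nothing is cut loose, no atom leaves, and all three substituents stay where they were. At the saddle point the reacting atoms form a ring of four atoms.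

I fix the ground rules for the energies now: barriers are counted from the minimum at the reactant end of the path; unless something else is named they are given in electronic energy, in the gas phase, at B3LYP-D3(BJ)/def2-SVP. The saddle point and the minima on both sides of it were optimised at that level. Every other level is a single point on those same geometries.

What is open? How high is the climb from the open chain to the saddle point? What do the other levels give for that climb? How much does the number move when I leave the geometry's own level? And where does the ring end up in energy against the chain?

I take the barriers level by level. The answer from the calculation is that on the geometries optimised at B3LYP-D3(BJ)/def2-SVP, the saddle point's and those of the minima on both sides, the barrier in electronic energy above the minimum at the reactant end of the path in the gas phase comes to 64.8 kcal/mol at B3LYP-D3(BJ)/def2-SVP, 64.6 kcal/mol at B3LYP/def2-SVP, 67.1 kcal/mol at M06-2X/def2-TZVP and 65.4 kcal/mol at ωB97M-V/def2-TZVP.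

Next the reaction energies, in the same order of levels. At the geometry's own level the calculation gives a reaction energy in electronic energy between the minima at the two ends of the path at B3LYP-D3(BJ)/def2-SVP in the gas phase that comes to 31.6 kcal/mol. The second level gives a reaction energy in electronic energy between the minima at the two ends of the path at B3LYP/def2-SVP//B3LYP-D3(BJ)/def2-SVP in the gas phase that comes to 30.8 kcal/mol. The third gives a reaction energy in electronic energy between the minima at the two ends of the path at M06-2X/def2-TZVP//B3LYP-D3(BJ)/def2-SVP in the gas phase that comes to 28.9 kcal/mol. The fourth gives a reaction energy in electronic energy between the minima at the two ends of the path at ωB97M-V/def2-TZVP//B3LYP-D3(BJ)/def2-SVP in the gas phase that comes to 29.0 kcal/mol.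

Now the shifts of the barrier against the geometry's own level, one change at a time. In electronic energy in the gas phase, the change from B3LYP-D3(BJ)/def2-SVP to B3LYP/def2-SVP//B3LYP-D3(BJ)/def2-SVP moves the barrier, counted from the minimum at the reactant end of the path, by 0.1 kcal/mol, which counts as about the same. In electronic energy in the gas phase, the change from B3LYP-D3(BJ)/def2-SVP to M06-2X/def2-TZVP//B3LYP-D3(BJ)/def2-SVP raises the barrier, counted from the minimum at the reactant end of the path, by 2.4 kcal/mol. In electronic energy in the gas phase, the change from B3LYP-D3(BJ)/def2-SVP to ωB97M-V/def2-TZVP//B3LYP-D3(BJ)/def2-SVP moves the barrier, counted from the minimum at the reactant end of the path, by 0.7 kcal/mol, which counts as about the same.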